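The carbons of the bonds to be made and broken carry their atom labels in the reaction as drawn: `C=C/[C:5](OC)=[CH:2]\[CH:4]=[CH:6]/[CH3:7]>>C=C[C@@H:5](OC)/[CH:2]=[CH:4]\[CH:6]=[CH2:7]`.

As drawn, from left to right, this step is a [1,5]-sigmatropic hydrogen shift.

Which bonds to H7 change? H7-C5 forms and H7-C7 breaks. H7 begins on C7, the terminal carbon of the chain, as one of the three hydrogens of a methyl group. C5 stands at the other end of the five-carbon stretch C7, C6, C4, C2, C5.

What kind of molecule carries these atoms? The reactant is an open chain of seven carbons with three carbon-carbon double bonds, each separated from the next by one single bond. Neither side of the reaction holds a ring.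

What happens to the bonds between C7 and C5? C2-C5 drops to a single bond, and C6-C4 drops to a single bond. C4-C2 rises to a double bond, and C7-C6 rises to a double bond. The count of carbon-carbon double bonds stays at three.

What sits at the reacting atoms? In the reactant, C5 bears a methoxy group and a vinyl group, along with its double bond to C2. C7 bears its three hydrogens and C6. The double bond between C6 and C4 is drawn cis, with C2 and C7 on the same side.

What is new in the product? C5 is now a saturated carbon with four different substituents: the former H7, the methoxy group, the vinyl group and C2. It is drawn with a defined configuration. C7 is now a methylene end with two hydrogens.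

Electronic energies in the gas phase, barriers from the reactant at its lowest located minimum; both levels on geometries from B3LYP-D3(BJ)/def2-SVP. At B3LYP/def2-SVP this step's barrier is 47.1 kcal/mol, at B3LYP-D3(BJ)/def2-SVP 44.0 kcal/mol: a move by -3.1 kcal/mol. For that change the class's median is -1.2 kcal/mol over 502 steps computed alike; eight of ten lie between -2.9 kcal/mol and +0.6 kcal/mol; this step lies under the lower end of that span. For a next step of this class computed alike: add the class's median to the barrier at B3LYP/def2-SVP and allow for 1.8 kcal/mol: so near the sum came to the barrier at B3LYP-D3(BJ)/def2-SVP in eight of ten or more of these steps. This step's own sum, 45.9 kcal/mol, misses its barrier at B3LYP-D3(BJ)/def2-SVP by 1.9 kcal/mol: more than the allowance.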